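Start with the bonds to make and break, read by their atom labels off the drawn reaction: `O=[C:8]=[CH:4]/[CH:2]=[C:7](/c1ccccc1F)[CH:3]=[CH2:6]>>O=[C:8]1[CH2:6][CH:3]=[C:7](c2ccccc2F)[CH:2]=[CH:4]1`. The step drawn here, read from left to right, is a six-electron ring closure of a dienylketene to a cyclohexa-2,4-dienone. C8-C6 forms, the one new bond of the step, and no bond breaks. Along the chain the other changes are changes of bond type: C8-C4 drops to a single bond, C4-C2 rises to a double bond, C2-C7 drops to a single bond, C7-C3 rises to a double bond, and C3-C6 drops to a single bond. The reactant is an open chain with a ketene at one end, where C8 carries the oxygen and is double bonded to C4. At the other end stands a vinyl group, with C6 as its methylene end. The drawing places C4 and C3 on the same side of the double bond at C7. C7 also bears a phenyl ring with fluorine on the ring carbon next to the point of attachment. C4, C2 and C3 each bear one hydrogen. The product is a six-membered ring ketone made of C8, C6, C3, C7, C2 and C4, in which C6 is a ring methylene beside the carbonyl carbon C8. Each barrier stands above the minimum at the reactant end of the path; a solvent model enters by single points alone, on the geometries optimised in the gas phase; every barrier here is an electronic energy at B3LYP-D3(BJ)/def2-SVP. For this step a barrier of 6.5 kcal/mol in the gas phase stands beside one of 6.2 kcal/mol in a conductor-like polarizable continuum model of acetonitrile, a shift of -0.3 kcal/mol with the change of medium. With 67 steps of this class counted, eight of ten shifts lie from -0.5 kcal/mol to -0.1 kcal/mol, around a median of -0.4 kcal/mol; this step belongs to those counted and lies within that span. Should a further step of the class come up, the barrier in the conductor-like model of acetonitrile is estimated as the one in the gas phase less 0.4 kcal/mol, in most cases within 0.3 kcal/mol (so far does the span reach from its median); the margin tells how well the one medium's barrier can stand in for the other's, nothing on the continuum model's accuracy; at 0.3 kcal/mol the margin is over half of the median's 0.4 kcal/mol: the rule says which way the barrier shifts rather than how far. On the present step 6.5 kcal/mol less 0.4 kcal/mol comes out at 6.1 kcal/mol; in the conductor-like model of acetonitrile the calculation finds 6.2 kcal/mol, a distance of 0.1 kcal/mol, inside the margin; without the 0.4 kcal/mol of the rule the gap is 0.3 kcal/mol.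

How often such an estimate holds was counted on some computed cases of the class; for further cases it may hold less often.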